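On `C(N1[C@H](OC(=N1)c1ccc(cc1)N(C)C)c1c(OC)c[c:4](OC)[cH:6][c:1]1OC)(=O)C.[CH3:5]>>c1c(N(C)C)ccc(c1)C1=NN(C(=O)C)[C@@H](C2=C(OC)C=[C:4](OC)[C@H:6]([CH3:5])[C:1]2OC)O1` the forecaster reasoned that the methyl radical would attack C6, an unsubstituted ring carbon of an electron-rich arene. The forecaster expected a cyclohexadienyl radical as the adduct. In kind, the step is an addition of a small carbon radical to a ring carbon of a six-membered aromatic ring. In the product C6 carries the methyl carbon C5 beside its hydrogen. The new bond is C6-C5, and C6-C1 and C4-C6 each drop to a single bond.

The forecaster pictured C6 flanked by the methoxy-bearing C1 and C4. The unpaired electron in the adduct should spread over three carbons that each carry a methoxy group. It reasoned that oxygen donors would help such a delocalised radical only modestly. The forecaster argued that polar effects would give no help to a weakly nucleophilic methyl radical on a very electron-rich ring. The forecaster judged that attack at C6 would meet only mild hindrance from the flanking methoxy groups. The heterocyclic substituent was thought to be too remote to matter much. The forecaster expected an electronic barrier close to that of methyl addition to benzene. It assumed that joining two separated species into one at a standard state would add a cost in translational and rotational entropy. The forecaster concluded that the free-energy barrier would combine these two terms. The forecaster expected an early transition state, with the forming bond C6-C5 remaining long.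

What remains is how high the barrier stands and how long C6-C5 is at the saddle point. The geometries and energies come from OrbMol v2 (a neural network potential). In what follows, the scale is gas-phase free energy (298 K, 1 atm, low modes after Grimme), from the separate molecules. The calculation arrives at a barrier of 21.0 kcal/mol. The blind forecast of 18.5 kcal/mol for the barrier came out 2.5 kcal/mol too low. For the step as a whole the computed balance is a 1.6 kcal/mol reaction energy between the isolated, relaxed molecules of both sides. The barrier is that of a single initial conformer.

Now the geometry. The reactant ring has a C6-C1 separation of 1.40 Å at the path's start and C4-C6 at 1.39 Å at the reactant end. The product has C6-C1 of length 1.50 Å at the path's product end and C4-C6 at 1.50 Å at the product end, beside C6-C5 measuring 1.55 Å at the path's product end. The optimised saddle point shows C6-C1 of length 1.43 Å at the transition state and C4-C6 at 1.42 Å at the saddle in the ring, and the forming bond shows C6-C5 at 2.09 Å in the transition state. The forecast of 2.30 Å for C6-C5 was 0.21 Å too long. The potential stands in for ωB97M-V in def2-TZVPD. To agree with DFT on steps of this kind, the energy of the separated reactants was raised by four tenths of a kcal/mol.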